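`c1[n:3]c2c(nc1)c(n(c(n2C)=O)CCCC(=O)O)=O.[CH3:9][Cl:8]`

The bonds that change are N3-C9 and C9-Cl8, and I read both off the drawing: `c1[n:3]c2c(nc1)c(n(c(n2C)=O)CCCC(=O)O)=O.[CH3:9][Cl:8]>>C(CC(=O)O)Cn1c(=O)c2c([n+:3](ccn2)[CH3:9])n(c1=O)C.[Cl-:8]`. N3-C9 forms. C9-Cl8 breaks. What happens here is a displacement of halide from an alkyl halide by a pyridine-type ring nitrogen.

Now the neighbours. The substrate has two fused six-membered rings. One ring holds two carbonyl groups. The other holds two nitrogens and four carbons. N3 is one of those two nitrogens, and it bears no hydrogen. One neighbour of N3 is a ring carbon with a hydrogen. The other is a fusion carbon, and that carbon bears the nitrogen with the methyl group. The carboxylic acid chain stands on the ring nitrogen between the two carbonyl groups. C9 carries three hydrogens and Cl8. The product side shows N3 with a formal positive charge and Cl8 as chloride.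

I fix the two outer pictures. I note C9-Cl8 measuring 1.79 Å at the path's reactant end and N3-C9 at 1.49 Å at the end of the path.

Now the saddle point. How close are N3 and C9 there, and how stretched is C9-Cl8? The optimised structure has 1.88 Å for N3-C9 and 2.43 Å for C9-Cl8 in the transition structure. How straight is the line through the three reacting atoms? I find an angle N3-C9-Cl8 of 166° at the saddle point.

Lengths alone leave me short, and I want a measure of each bond. GFN2-xTB supplied the Wiberg bond orders and the charges. I read N3-C9 with a bond order of 0.50 at the transition state and C9-Cl8 with a bond order of 0.39.

Which partner gives charge, and which receives it? The substrate has given up charge at the saddle point, and the chloromethane has taken up charge at the saddle point.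

One question remains: how high is this step? The origin of both energies and geometries is OrbMol v2, which is a neural network potential. Values are gas-phase electronic energy, counted from the complex of the two partners, except where stated. The computation shows a barrier of 44.3 kcal/mol. The path was followed from one starting conformer. The potential aims to copy ωB97M-V with def2-TZVPD.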